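Two bonds have to form in `C/[CH:3]=[S+:8]/[O-:2].CC(C)(C)C(=O)[CH:4]=[CH2:7]>>CC(C)(C)C(=O)[C@H:4]1[C@@H:3](C)[S:8][O:2][CH2:7]1`: C3-C4 and O2-C7. No bond has to break outright. C3-S8 drops to a single bond. C4-C7 drops to a single bond. S8-O2 is drawn as a single bond on both sides. That is my list, and I hold on to it.

Now the partners, one at a time. In `C/[CH:3]=[S+:8]/[O-:2]`, C3 carries a methyl group and one hydrogen, and it is doubly bonded to S8. S8 bears the positive charge. O2 bears the negative charge and is bonded to S8. So C3, S8 and O2 make a chain of three atoms, with C3 and O2 as its two ends. In `CC(C)(C)C(=O)[CH:4]=[CH2:7]`, C4 and C7 are the two alkene carbons. C7 is a bare methylene end. C4 carries one hydrogen and the ketone carbonyl, and that carbonyl carries a tert-butyl group.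

The step drawn here, read from left to right, is a 1,3-dipolar cycloaddition of a sulfine (a thiocarbonyl oxide) to an alkene.

I join the ends in the drawing. C3 goes to C4. O2 goes to C7. The ring in `C[C@H:3]1[S:8][O:2][CH2:7][C@H:4]1C(=O)C(C)(C)C` then runs through C3, C4, C7, O2 and S8: five atoms. C3 keeps its methyl group. C4 keeps the ketone side chain, outside the ring. The transition state of the calculation is endo, with the ketone carbonyl s-cis to the C4-C7 double bond, and its reacting atoms form a ring of five atoms.

The drawing has given me atoms and bonds. Now I need numbers, and I fix their terms. For the energies, unless something else is named, an energy here is an electronic energy at B3LYP-D3(BJ)/def2-SVP in the gas phase, and a barrier is counted from the complex of the two partners. Bond orders are Wiberg bond orders in the IAO basis.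

I commit to C3-C4 and O2-C7 as the two bonds to track.

Where does the transition state lie? The transition state comes at 46% of the stretch of the path in which the bonds change. I read C3 against C4 and O2 against C7 at that spot: at 46% of the stretch of the path in which the bonds change the electronic energy at B3LYP-D3(BJ)/def2-SVP in the gas phase is 11.3 kcal/mol above the complex of the two partners, with C3-C4 at 2.44 Å (bond order 0.28), O2-C7 at 1.89 Å (0.48). Judged by how far the bond changes have come, the transition state is early.

How high is the climb to that saddle point? In the calculation, the climb comes out as a barrier in electronic energy above the complex of the two partners at B3LYP-D3(BJ)/def2-SVP in the gas phase that comes to 11.3 kcal/mol. Beside it stands a barrier in electronic energy above the complex of the two partners at ωB97M-V/def2-TZVP//B3LYP-D3(BJ)/def2-SVP in the gas phase that comes to 19.6 kcal/mol.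

Do C3-C4 and O2-C7 change together or one after the other? C3-C4 is half changed at 63% of the stretch of the path in which the bonds change, and O2-C7 is half changed at 47% of that stretch.

And how many stages does the path have? The path has a single stage.

I turn to C3-C4 and O2-C7 once more: at 100% of the stretch of the path in which the bonds change the electronic energy at B3LYP-D3(BJ)/def2-SVP in the gas phase is 20.8 kcal/mol below the complex of the two partners, with C3-C4 at 1.72 Å (bond order 0.89), O2-C7 at 1.44 Å (0.95). The point at 100% of that stretch is not the path's end: its energy stands 13.6 kcal/mol above the minimum at the product end of the path. The calculation gives a -34.4 kcal/mol reaction energy in electronic energy between the minima at the two ends of the path at B3LYP-D3(BJ)/def2-SVP in the gas phase. Oxidised sulfur needs a larger basis than def2-SVP. This step's reaction energy is better taken from ωB97M-V/def2-TZVP, which on the same geometries gives -29.2 kcal/mol.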